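The step as drawn sets two molecules side by side, each with its groups on or next to the reacting atoms: `[H]/N=C(/C)[CH:7]=[CH2:1].C[NH:8][CH3:6]>>C[N:8]=[CH2:6].[H]/N=C(/C)[CH2:7][CH3:1]`. The steps classed with this one are steps that start from two molecules, taken from a public data set and computed anew; they share one pattern of bonds with it: two carbon-hydrogen bonds form, a carbon-hydrogen bond breaks, a hydrogen-nitrogen bond breaks, a carbon-nitrogen single bond becomes a double bond and a carbon-carbon double bond becomes a single bond. For the class it counts which bonds change and which of them share an atom, nothing else in the molecules; no member has more than 10 non-hydrogen atoms. One molecule is an imine with a hydrogen on its nitrogen. Its imine carbon bears a methyl group and a vinyl group; the inner vinyl carbon C7 carries one hydrogen and is bonded directly to the imine carbon, and the terminal carbon C1 is a methylene end. The other molecule is dimethylamine: N8 bears H8 and two methyl groups, and C6 is the carbon of one of these, with H6 among its three hydrogens. Two hydrogens pass from the amine to the vinyl group: N8-H8 breaks and H8-C7 forms, and C6-H6 breaks and H6-C1 forms. C6-N8 rises to a double bond, and C7-C1 drops to a single bond. At the saddle point the reacting atoms form a ring of six atoms. New in the products are an imine in which N8 carries no hydrogen and C6 carries two, and an ethyl group on the imine carbon, with two hydrogens on C7 and three on C1. Geometries from B3LYP-D3(BJ)/def2-SVP; on them electronic energies in the gas phase, barriers from the separated molecules. This step's barrier reads 41.2 kcal/mol at M06-2X/def2-TZVP and 42.7 kcal/mol at ωB97M-V/def2-TZVP, a move by +1.5 kcal/mol. For that change the class's median is +0.6 kcal/mol over 62 steps computed alike; eight of ten lie between -0.1 kcal/mol and +1.1 kcal/mol; this step lies over the upper end of that span. The class moves by +0.6 kcal/mol in the median, by less than its allowance; on a single step the median may help or not; for a next step computed alike expect the barrier at ωB97M-V/def2-TZVP within 0.7 kcal/mol of its barrier at M06-2X/def2-TZVP plus the class's median: the sum lay that near in eight of ten or more of the steps counted. Left as it stands, this step's 41.2 kcal/mol at M06-2X/def2-TZVP lies 1.5 kcal/mol from its barrier at ωB97M-V/def2-TZVP; the class's median added gives a sum of 41.8 kcal/mol, 0.9 kcal/mol away: outside the allowance. The 62 steps counted include this step.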